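In `C[CH:3](C)[C:8]1([Se@@:1](C)=[O:9])CCC1`, C8 is a carbon of a four-membered ring, and beyond its two ring neighbours it bears two groups: the selenium atom Se1 and the isopropyl carbon C3. Se1 carries a methyl group and the oxygen O9, drawn with a double bond, and it is a stereocentre with its configuration drawn. C3 carries two methyl groups and the hydrogen H3. Along the chain O9, Se1, C8, C3, H3, the oxygen and the hydrogen stand at the two ends. The step as drawn is `C[CH:3](C)[C:8]1([Se@@:1](C)=[O:9])CCC1>>C[C:3](C)=[C:8]1CCC1.C[Se:1][OH:9]`. The step drawn here, read from left to right, is a selenoxide syn elimination. One reactant molecule gives two product molecules. Two bonds break, H3-C3 and C8-Se1, and H3-O9 forms; C3-C8 rises to a double bond. In the hydrocarbon `C[C:3](C)=[C:8]1CCC1`, C3 now bears its two methyl groups and a double bond to the ring carbon C8. In `C[Se:1][OH:9]`, Se1 bears its methyl group and O9, now drawn with a single bond, and O9 bears the former H3. In the steps of this class one molecule passes through the saddle point; either barrier is a height above the reactant at its lowest located minimum; energies, harmonic frequencies and geometries are from B3LYP-D3(BJ)/def2-SVP, the gas ideal, 1 atm, 298.15 K. To the electronic barrier are added the changes in zero-point energy and thermal enthalpy and the entropy term, which is minus the temperature times the change in entropy. In electronic energy the barrier is 18.6 kcal/mol, in free energy 14.3 kcal/mol: this step's correction comes to -4.3 kcal/mol. One molecule keeps its translation and nearly all its rotation: the entropy term alone comes to -0.3 kcal/mol. 158 steps of the class are counted: their median correction is -3.6 kcal/mol, and four of five run from -4.4 kcal/mol to -2.9 kcal/mol; this step's correction lies inside that range. Taking 3.6 kcal/mol off the electronic barrier of each of these steps gave the one in free energy to within 0.8 kcal/mol in at least four cases in five: the margin to keep. Applied here the rule yields 15.0 kcal/mol, the calculation 14.3 kcal/mol; that leaves 0.7 kcal/mol, which is inside the margin. On the same geometries the more reliable ωB97M-V/def2-TZVP gives this step an electronic barrier of 26.6 kcal/mol.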